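Question: in the step `C[C:2](=[CH2:7])[CH2:1][S@@:9](C)=[N:4]C(=O)c1cccc(F)c1>>C[C:2]([CH2:7][N:4](C(=O)c1cccc(F)c1)[S:9]C)=[CH2:1]`, which bonds change, between which atoms, and what sits at those atoms on each side?

C7-N4 has to be made, and C1-S9 has to be broken. The step drawn here, read from left to right, is a [2,3] rearrangement of an allyl sulfilimine to an N-allyl sulfenamide.

On the left stands the sulfilimine. Its sulfur, S9, carries a methyl group, the methylene carbon C1 and, by a bond drawn double, the nitrogen N4; S9 is drawn as a stereocentre. N4 carries an acyl group: a carbonyl carbon joined to a benzene ring that has fluorine meta to that carbon. C1 is joined by a single bond to C2, which bears a methyl group, and C2 is joined by a double bond to the terminal methylene carbon C7. The five atoms N4, S9, C1, C2 and C7 form an open chain in the reactant, and the new bond joins the two ends of that chain.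

On the right stands the sulfenamide. N4 has three single bonds, to C7, to S9 and to the carbonyl carbon. The sulfur-nitrogen bond is drawn double on the left and single on the right. S9 has two partners, N4 and its methyl group, and it is drawn with no stereocentre. In the carbon unit, C7-C2 drops to a single bond and C2-C1 rises to a double bond. C1 is the terminal methylene carbon on this side, and C7 is a methylene carbon bound to nitrogen.

The energies are electronic, in the gas phase; each reaction energy is taken between the reactant and the product, each at its lowest located minimum; both levels are run on one set of geometries, from B3LYP-D3(BJ)/def2-SVP. At B3LYP-D3(BJ)/def2-SVP this step's reaction energy is -23.4 kcal/mol; at ωB97M-V/def2-TZVP it is -15.8 kcal/mol: the reaction energy shifts by +7.6 kcal/mol. Within the class, over 70 counted steps, the shift has a median of +6.8 kcal/mol, eight of ten from +5.8 kcal/mol to +8.2 kcal/mol; this step, one of those counted, lies inside that span. For a further step in this class, its reaction energy at B3LYP-D3(BJ)/def2-SVP plus 6.8 kcal/mol stands for the one at ωB97M-V/def2-TZVP, with a margin of 1.4 kcal/mol, as far as that span reaches from the median; such a margin covers the move from one level to the other and says nothing of the error left at the second. On this step: -23.4 kcal/mol plus 6.8 kcal/mol gives -16.6 kcal/mol; the calculation at ωB97M-V/def2-TZVP has -15.8 kcal/mol; the two values lie 0.8 kcal/mol apart, inside the margin; the rule aside, 7.6 kcal/mol separates the value at B3LYP-D3(BJ)/def2-SVP from the value at ωB97M-V/def2-TZVP.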